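`c1(ccc(cc1)C(N[C@@H](C(C)C)[CH2:8][C@H:6]1[CH2:5][CH2:3][C@H:4]([CH2:2][CH2:1]1)[CH2:7]c1ccc(Cl)c(c1)Cl)=O)C`

I begin with the groups on the ring. C8 sits on C6 and leads to a carbon that bears an isopropyl group and an amide nitrogen. That nitrogen carries a carbonyl group joined to a methylphenyl ring. C7 sits on C4 and leads to a dichlorophenyl ring. Here is the whole molecule: `c1(ccc(cc1)C(N[C@@H](C(C)C)[CH2:8][C@H:6]1[CH2:5][CH2:3][C@H:4]([CH2:2][CH2:1]1)[CH2:7]c1ccc(Cl)c(c1)Cl)=O)C`. The moving atoms are C6-C1-C2-C4-C3-C5, and I see that C6 and C4 face each other across the ring. Every other atom just rides along. The motion is a cyclohexane ring moving out of its chair. I note the starting arrangement first. The chair is the one in which C8 on C6 is axial and C7 on C4 is equatorial. Whether this chair is the lower of the two was not computed. I also note where my numbers come from. Both geometries and energies are those of OrbMol v2, which is a neural network potential.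

The forecaster took unsubstituted cyclohexane as the baseline, since no ring carbon was quaternary and no ring atom was a heteroatom. The arm at C8 looked branched and bulky, and in the start chair it met the axial hydrogens on C2 and C3 in gauche contacts. Leaving the chair seemed to offer relief, as C8 could swing outward into a pseudo-equatorial position while C7 and its dichlorobenzyl group stayed roughly equatorial. That relief was taken to help the end form fully and the transition region a little less, as eclipsing around the flattened part of the ring still dominated there. Against it the forecaster set some dispersion in the gas-phase start, from the axial arm folding over the ring. The amide and aryl groups seemed remote and likely to follow along. The call was a barrier a little under the parent ring's and an end form sitting somewhat nearer the start than the parent's twist-boat.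

Now I turn to the calculation and follow the ring along the path. The ring starts as a chair and ends as a boat-like form. Gas-phase electronic energy is meant, measured from the starting minimum. The path climbs over a barrier of 11.9 kcal/mol. A single initial conformer lies behind the barrier. I hold that beside the forecast. The guess of 10.0 kcal/mol for the barrier turned out 1.9 kcal/mol too low. Next I look at the end form. Counted from the start, the final form is 7.3 kcal/mol higher. I check that against the forecast too. For end minus start the forecast came to 4.6 kcal/mol, 2.7 kcal/mol too low. I also read off 4.6 kcal/mol for the reverse step. The potential was fitted to ωB97M-V with def2-TZVPD. How far does the ring pucker along the way? The ring's puckering amplitude reads 0.60 Å in the transition structure, against 0.57 Å in the chair and 0.74 Å in the boat-like form. I stop the path here. The step ends short of the inverted chair, which was left out.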